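Notes on this step, for later use. The forecaster could see the structures, the bonds that change, the level and the medium, and nothing from the calculation itself: no energy, no length, no bond order. Partner A is `N[CH:5](O)[OH:8]`, which bears C5, H8, O8 and H5, and partner B is `C[CH2:1][O:7]C`, which bears C1 and O7.

Reading the drawing: C5 carries an amino group, a hydroxyl group, H5 and a second hydroxyl oxygen, O8, which bears H8. O7 is the ether oxygen, joined to a methyl group and to C1, the methylene end of the ethyl group. H5 has to move from C5 to C1, and H8 has to move from O8 to O7. H5-C1 and H8-O7 form, while C5-H5, O8-H8 and C1-O7 break. C5-O8 rises to a double bond. Out come `N[C:5](=[O:8])O`, `C[OH:7]` and `C[CH3:1]`. C5, H5, C1, O7, H8 and O8 make up the ring of six atoms at the transition state.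

The forecaster argued that the amino and hydroxyl groups on C5 would ease the departure of H5 as a hydride. It still reasoned that hydride displacement of an alkoxy group from a saturated primary carbon would be intrinsically demanding. It thought the ring would restrict the backside geometry at C1. The forecaster assumed that O7 would become a good leaving group only once H8 had largely arrived. It expected a high barrier from these costs.

For the geometry, the forecaster reasoned that H5 would have to be close to C1 before O7 departed. It expected C1-O7 to be stretched past its normal length and still unbroken at the transition state. It thought O8-H8 would be only slightly lengthened because the proton transfer would trail the heavy-atom reorganization. The forecaster pictured hydride transfer and carbon-oxygen cleavage partway and proton transfer just beginning. It concluded that the transition state would be central.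

Now for the calculation. What follows is electronic energy at M06-2X/def2-TZVP on geometries from B3LYP-D3(BJ)/def2-SVP in the gas phase wherever nothing else is named, with each barrier counted from the separated molecules. For the step as a whole there is a reaction energy of -18.2 kcal/mol in electronic energy between the separate, relaxed molecules of the two sides at M06-2X/def2-TZVP//B3LYP-D3(BJ)/def2-SVP in the gas phase. How high is the climb? One figure is a barrier in electronic energy above the separated molecules at B3LYP-D3(BJ)/def2-SVP in the gas phase that comes to 66.8 kcal/mol. The other figure is a barrier in electronic energy above the separated molecules at M06-2X/def2-TZVP//B3LYP-D3(BJ)/def2-SVP in the gas phase that comes to 82.8 kcal/mol. The blind forecast of 42.0 kcal/mol for the barrier in electronic energy above the separated molecules at M06-2X/def2-TZVP//B3LYP-D3(BJ)/def2-SVP in the gas phase lies 40.8 kcal/mol under the calculated value.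

What do the two partners pay at the saddle point? The electronic distortion energy of partner B at B3LYP-D3(BJ)/def2-SVP in the gas phase, 74.5 kcal/mol, is larger than that of partner A, 18.6 kcal/mol. Set against those costs stands an electronic interaction energy of -26.4 kcal/mol between the two distorted partners at the transition state at B3LYP-D3(BJ)/def2-SVP in the gas phase. On the orbital side, the gap from the HOMO of partner A to the LUMO of partner B at B3LYP-D3(BJ)/def2-SVP, 8.5 eV, and the gap from the HOMO of partner B to the LUMO of partner A at B3LYP-D3(BJ)/def2-SVP, 8.3 eV, are about the same.

On to the geometry. How far does the old bond to the proton stretch? It goes from O8-H8 at 0.98 Å at the reactant end of the path to O8-H8 at 1.03 Å at the transition state. The forecast of 1.10 Å for O8-H8 is 0.07 Å longer than the calculated value and counts as a hit.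

And the ether bond? For this one the path runs from C1-O7 at 1.43 Å at the reactant end of the path to C1-O7 at 2.16 Å at the transition state. The forecast of 1.95 Å for C1-O7 is 0.21 Å shorter than the calculated value.

What about the remaining bonds? The old bond to H5 runs from C5-H5 at 1.11 Å at the reactant end of the path to C5-H5 at 1.21 Å at the transition state. The calculation has H5-C1 at 1.55 Å, bound for H5-C1 at 1.10 Å at the product end of the path. On the oxygen side there is H8-O7 at 1.49 Å at the transition state, bound for H8-O7 at 0.98 Å at the product end of the path.

Which atoms carry the motion across the saddle point? The structure has a single imaginary frequency of 797i cm-1. H5-C1 makes up 43% of the stretching of the several forming and breaking bonds in the imaginary mode, and C5-H5 makes up 32% of the stretching of the several forming and breaking bonds in the imaginary mode.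

Next, how far has each bond come, and where has the charge gone? By bond order is meant the Wiberg bond order in the IAO basis, by charge the IAO charge, at B3LYP-D3(BJ)/def2-SVP. Partner A has given up 0.18 e of charge at the transition state, and partner B has taken up 0.18 e of charge at the transition state. On O7 the figures run from -0.37 e on O7 at the reactant end of the path to -0.57 e on O7 at the transition state. For the ether bond, C1-O7 has covered 60% of the way to its product bond order. O8-H8 and H8-O7 are about equally far along at the transition state, and O8-H8 has covered 19% of the way to its product bond order at the transition state. Along the path C1-O7 changes before O8-H8, while along the path H8-O7 and O8-H8 change together. The path has a single stage. On average the several forming and breaking bonds stand at 32% of their change in bond order at the transition state. The blind forecast that the transition state would be central does not hold: the saddle point is early.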